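The forecaster could see two drawn structures, the list of bonds that change, and the level and medium of the calculation. It could see no energy, no distance and no bond order. The reactant is `N#CC1(O)CC1`, the product `[C-]#[N+]C1(O)CC1`, and with labels the step is `O[C:3]1([C:2]#[N:6])CC1>>O[C:3]1([N+:6]#[C-:2])CC1`.

What do the drawings alone say? C3 is a carbon of a three-membered ring and carries a hydroxyl group and the cyano group. In the reactant the cyano group hangs on C3 through C2. In the product it hangs on C3 through N6, with a formal positive charge on N6 and a formal negative charge on C2. The bond C3-C2 breaks and the bond C3-N6 forms. The reacting atoms C3, C2 and N6 make up a ring of three atoms at the transition state.

How high did the forecaster think the climb would be? The forecaster pictured the cyano group sliding sideways across C3 in a bridged arrangement. It reasoned that the group must partly detach, so that the barrier should be high. The forecaster held that C3 would take on the character of a cation while the migrating group would look like cyanide. It expected the lone pair of the hydroxyl oxygen to steady positive charge on C3. It mistakenly expected the bent bonds of the small ring to help in the same way: they steady positive charge on a carbon next to the ring, not on a ring carbon such as C3. The forecaster concluded that the barrier should lie somewhat below what it thought typical for such shifts.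

What did it expect of the geometry? Both changing bonds should be stretched beyond normal bonds at the transition state, the forecaster thought. It expected a nearly symmetric triangle, with C3-N6 guessed as the longer side. The forecaster reasoned that the reaction costs energy, so that the transition state should be late.

Now the geometry of the saddle point. The calculation starts from a C3-C2 distance of 1.46 Å at the reactant end of the path and ends with a C3-N6 distance of 1.41 Å at the product end of the path. Between them the calculation finds C3-N6 at 1.87 Å and C3-C2 at 1.74 Å at the transition state. The saddle point has a single imaginary frequency of 384i cm-1, and of the stretching of the two forming and breaking bonds in the imaginary mode, C3-N6 makes up 76%.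

How far have the bonds changed there? For this question, charges are IAO charges and bond orders are Wiberg bond orders in the IAO basis, at B3LYP-D3(BJ)/def2-SVP. The calculation gives a bond order of 0.57 for C3-C2 at the transition state and a bond order of 0.37 for C3-N6. Counted as progress, the two forming and breaking bonds have made 41% of their change in bond order on average. As for the course of the change, along the path the bonds change in one stage.

Does charge build up on C3? At the start the calculation gives a charge of 0.18 e on C3 at the reactant end of the path and a charge of 0.10 e on C2. At the saddle point it gives a charge of 0.30 e on C3 at the transition state and a charge of -0.12 e on C2.

What does the climb cost? On the convention: what follows is electronic energy at ωB97M-V/def2-TZVP on geometries from B3LYP-D3(BJ)/def2-SVP in the gas phase wherever nothing else is named, with each barrier counted from the minimum at the reactant end of the path. The calculation gives a barrier of 54.9 kcal/mol in electronic energy above the minimum at the reactant end of the path at ωB97M-V/def2-TZVP//B3LYP-D3(BJ)/def2-SVP in the gas phase. For the step as a whole it gives a reaction energy of 17.9 kcal/mol in electronic energy between the minima at the two ends of the path at ωB97M-V/def2-TZVP//B3LYP-D3(BJ)/def2-SVP in the gas phase.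

The verdicts come guess by guess. On the energy, the blind forecast of 36.0 kcal/mol for the barrier in electronic energy above the minimum at the reactant end of the path at ωB97M-V/def2-TZVP//B3LYP-D3(BJ)/def2-SVP in the gas phase came out 18.9 kcal/mol too low. On the new bond, the blind forecast of 1.95 Å for C3-N6 at the transition state came out 0.08 Å too long, which counts as a hit. On the old bond, the forecast of 1.85 Å for C3-C2 came out 0.11 Å too long, which counts as a hit. On the place of the saddle point along the path, the blind forecast that the transition state would be late does not hold: this is a central transition state.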